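`COC(=O)[C:6]1=[C:9](c2ccccc2F)[N:8](C)[C:5](=[O:10])[C:3]1=[O:1]>>COC(=O)[C:6](/[C:9](c1ccccc1F)=[N:8]/C)=[C:3]=[O:1].[C-:5]#[O+:10]`

`COC(=O)[C:6]1=[C:9](COC(C)=O)[N:8](C)[C:5](=[O:10])[C:3]1=[O:1]>>COC(=O)[C:6](/[C:9](COC(C)=O)=[N:8]/C)=[C:3]=[O:1].[C-:5]#[O+:10]`

The pair shown is made of two reactions of a single class: from left to right as drawn, a loss of carbon monoxide from a pyrrole-2,3-dione to an imidoylketene each time.

The 2-fluorophenyl member and the acetoxymethyl member start from the same five-membered ring, closed by N8, C5, C3, C6 and C9, with a methyl group on N8, a methyl ester on C6, O1 as carbonyl oxygen on C3 and O10 as carbonyl oxygen on C5. That ring compound is the whole left-hand side of each reaction. The right-hand side of each holds two molecules: an open-chain imidoylketene and carbon monoxide.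

Two ring bonds are gone on the right, N8-C5 and C5-C3, and both of them end at C5. C5 and O10 make up the carbon monoxide, with C5-O10 drawn double on the left and triple on the right. The open chain runs N8, C9, C6, C3. N8-C9 rises to a double bond. C3-C6 also rises to a double bond, and C6, C3 and O1 make up the ketene unit. C6-C9 drops to a single bond.

The one group that changes stands on C9. In the 2-fluorophenyl member it is a benzene ring with fluorine on the carbon next to the one bonded to C9. In the acetoxymethyl member it is joined to C9 through its methylene carbon. On both sides of each reaction the group stands directly on C9, an atom whose bonds change. N8 and C6 are its neighbours, and C5 and C3 each stand two bonds from C9.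

Two reaction energies within 1.0 kcal/mol of each other are too close to call; otherwise the more negative one is named as the lower; neither the kind of energy nor the medium changes: each number is an electronic reaction energy in the gas phase; at neither level is a structure relaxed again: reactants and products stand as optimised at B3LYP-D3(BJ)/def2-SVP; right-hand side less left-hand side, taken between the separate, relaxed molecules of the two sides: that is either member's reaction energy.

Taken at B3LYP/def2-SVP, the reaction energy is 35.1 kcal/mol in the 2-fluorophenyl member's case and 36.4 kcal/mol in the acetoxymethyl member's; the two differ by 1.3 kcal/mol, with the 2-fluorophenyl member the lower.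

The 2-fluorophenyl member has a reaction energy of 39.1 kcal/mol at B3LYP-D3(BJ)/def2-SVP, the acetoxymethyl member one of 40.1 kcal/mol: a difference of 1.0 kcal/mol, too close to call.

The difference, the acetoxymethyl member's reaction energy less the 2-fluorophenyl member's, is itself a reaction energy: that of a formal exchange, the acetoxymethyl member's reaction run forwards and the 2-fluorophenyl member's run backwards.

On going from B3LYP/def2-SVP to B3LYP-D3(BJ)/def2-SVP the reaction energy of the 2-fluorophenyl member shifts by +4.0 kcal/mol, the one of the acetoxymethyl member by +3.7 kcal/mol; that takes the difference from +1.3 kcal/mol to +1.0 kcal/mol: a change of 0.3 kcal/mol.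

In this class, where 202 pairs of 139 reactions are counted, a pair's difference changes by a median of 0.1 kcal/mol, against 3.9 kcal/mol for a reaction energy alone, both as sizes; in eight pairs out of ten the change is 0.3 kcal/mol or less; of 155 pairs with a lower member at B3LYP/def2-SVP, that member is still the lower at B3LYP-D3(BJ)/def2-SVP in 148, the other one in none, and the call is too close in 7; that count includes this pair.

If the pair is a new one of this class, the difference at B3LYP/def2-SVP serves as the estimate at B3LYP-D3(BJ)/def2-SVP, to within 0.3 kcal/mol eight times out of ten; of the 155 ranked pairs the ranking survives in 148; single reaction energies are shifted at least twice as much, 3.9 kcal/mol against 0.1 kcal/mol in the median; the 0.3 kcal/mol reflects how the differences scatter, not how accurate either level is.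

In this pair the difference changes by 0.3 kcal/mol, within the rule's 0.3 kcal/mol; and a ranking is possible at B3LYP/def2-SVP (the 2-fluorophenyl member lower) but not at B3LYP-D3(BJ)/def2-SVP.

How often such an estimate holds was counted on some computed cases of the class; for further cases it may hold less often.

The reaction energies are better taken from ωB97M-V/def2-TZVP, which on the same geometries gives +28.4 kcal/mol for the 2-fluorophenyl member and +28.8 kcal/mol for the acetoxymethyl member.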